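How close can a forecast made from the structures alone come to the calculation for this step?

The forecaster could see the structures and the bonds that change, along with the level and the medium; it could see no number of the calculation. What it had before it was this reaction: `c1c(F)ccc(Cn2cc(Br)[c:3]([O-:8])c(c2=O)NC(=O)C2CCCCCC2)c1.C[CH2:5][Br:4]>>C(=O)(Nc1c(=O)n(Cc2ccc(F)cc2)cc([c:3]1[O:8][CH2:5]C)Br)C1CCCCCC1.[Br-:4]`. In kind, the step is an SN2 attack on an alkyl halide by an aryloxide.

Let us read the drawing together. In the substrate the negative charge sits on O8, which is bonded to the ring carbon C3. One ring neighbour of C3 bears a bromine, and the other bears the amide nitrogen. In the bromoethane, C5 is the methylene carbon and carries Br4. Across the arrow, O8-C5 forms and C5-Br4 breaks.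

Now follow the forecaster's thinking. The forecaster judged O8 a poor nucleophile. It reasoned that the charge of O8 would spread through the ring into the ring carbonyl. It expected the neighbouring bromine to withdraw electron density as well. The forecaster assumed a strong attraction between an ion and a polar molecule. It expected that attraction to keep the electronic energy of the transition state close to that of the separated partners. The forecaster reasoned that joining two species into one would cost free energy on top. It concluded that this cost would carry the free-energy barrier.

The forecaster pictured O8 as a weak donor and bromide as a good leaving group. It expected a stretch of C5-Br4 in the transition state. It expected O8-C5 to be long compared with a finished ether bond.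

Now let us turn to the calculation. The coordinates and energies are those of OrbMol v2, a neural network potential. The zero is the isolated molecules, in gas-phase free energy (Grimme's treatment of low modes, 1 atm and 298 K), if nothing else is said.

For this step the climb comes out as a 19.0 kcal/mol barrier. The blind guess of 20.0 kcal/mol for the barrier lay 1.0 kcal/mol too high. The step as drawn carries a reaction energy of 8.6 kcal/mol, between the isolated, relaxed molecules of both sides. The barrier is that of one starting conformer.

Next, look at the bonds themselves. GFN2-xTB gave charges and Wiberg bond orders. The calculation assigns a bond order of 0.28 for O8-C5 in the transition state, a bond order of 0.55 for C5-Br4 and a bond order of 1.40 for C3-O8. As for the two partners, the substrate has given up charge at the transition state, and the bromoethane has taken up charge at the saddle point.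

The lengths remain, and the breaking bond comes first. The optimised structures have a C5-Br4 distance of 1.98 Å in the path's first minimum and C5-Br4 measuring 2.44 Å in the transition structure. The guess of 2.42 Å for C5-Br4 turned out 0.02 Å too short.

The new bond is the last question. Here the computed structures show O8-C5 measuring 1.45 Å at the product end and O8-C5 measuring 2.07 Å in the transition structure. The forecast of 2.02 Å for O8-C5 was 0.05 Å too short. The potential approximates ωB97M-V in def2-TZVPD. The uphill reaction energy belongs to the gas phase, where nothing solvates the small halide ion; in a polar solvent such an alkylation as a rule runs downhill.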